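`C[N:4](C[CH:8]=[O:1])[CH:9]=O`

Three bonds carry this rearrangement: N4-C8 forms, C9-O1 forms, and N4-C9 breaks. Which other reactions change the same bonds, and how high do their barriers lie? The question can be put before the case itself is calculated, and the drawings come first.

The reactant `C[N:4](C[CH:8]=[O:1])[CH:9]=O` is a single open chain. N4 bears a methyl group, the formyl carbon C9, and a methylene group that leads on to the aldehyde carbon C8, which is doubly bonded to O1. In the product `C[N:4]1C[CH:8]1[O:1][CH:9]=O`, N4, the methylene carbon and C8 make up a three-membered ring, and O1 links C8 to C9 as a formate ester. The formyl group has thus moved from nitrogen to oxygen, while C8-O1 drops to a single bond. The reacting atoms N4, C8, O1 and C9 form a ring of four atoms at the transition state.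

What do the members share?

What makes these reactions one class: N4-C8 and C9-O1 form, N4-C9 breaks, and C8-O1 changes its bond order; one reactant molecule; the RGD1 data set, computed anew at B3LYP-D3(BJ)/def2-SVP. Nothing else is shared by rule. The numbers of the class are counted over the 33 reactions of this class from the RGD1 data set that we have computed anew, each with a path of our own that joins its two ends.

An energy scale is needed next: unless something else is named, an energy here is an electronic energy at ωB97M-V/def2-TZVP on geometries from B3LYP-D3(BJ)/def2-SVP in the gas phase, and a barrier is counted from the minimum at the reactant end of the path. On this scale the collection has a median barrier of the class of 67.8 kcal/mol in electronic energy above the minimum at the reactant end of the path. This median is the anchor; it is not this reaction's barrier. Toward the bottom of the spread stands a 10th-percentile barrier of the class of 59.5 kcal/mol.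

How does the card serve for the present reactant? For the barrier, the class card's estimate of 68.2 kcal/mol for the barrier in electronic energy above the minimum at the reactant end of the path at ωB97M-V/def2-TZVP//B3LYP-D3(BJ)/def2-SVP in the gas phase, made without this reaction, came out 7.3 kcal/mol too high. The yardstick for such a miss is a mean absolute error of 6.2 kcal/mol for the card's own estimate of the barrier in electronic energy (the median of the other members), each member left out in turn.

The estimate is a count over relatives and says nothing by calculation of the molecule itself. For the case itself, the optimised path shows a barrier of 60.9 kcal/mol in electronic energy above the minimum at the reactant end of the path at ωB97M-V/def2-TZVP//B3LYP-D3(BJ)/def2-SVP in the gas phase. Where does the aziridine product lie relative to the open chain? The two minima are separated by a reaction energy of 26.3 kcal/mol in electronic energy between the minima at the two ends of the path at ωB97M-V/def2-TZVP//B3LYP-D3(BJ)/def2-SVP in the gas phase.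

The lengths in the ring of four reacting atoms remain. Among the saddle points counted, the calculations find a median N4-C8 length of 1.49 Å at the transition states of the class, a 90th-percentile N4-C8 length of 1.60 Å and a median N4-C9 length of 1.72 Å. For the bond from oxygen to the formyl carbon there is a 90th-percentile C9-O1 length of 1.90 Å. How close do the card's lengths come for this reaction? For the ring-closing bond, the class card's estimate of 1.49 Å for N4-C8 at the transition state, made without this reaction, came out 0.04 Å too short. For the bond to oxygen, the class card's estimate of 1.81 Å for C9-O1 at the transition state, made without this reaction, came out 0.01 Å too short. For the bond that opens, the class card's estimate of 1.73 Å for N4-C9 at the transition state, made without this reaction, came out 0.07 Å too long. The optimised saddle point of this reaction has N4-C8 at 1.53 Å and C9-O1 at 1.82 Å and N4-C9 at 1.66 Å at the transition state.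

How far has each bond come at that point? As a convention, bond orders are Wiberg bond orders in the IAO basis, at B3LYP-D3(BJ)/def2-SVP. By that measure, at the transition state, N4-C8 is further along than C9-O1, and at the transition state, N4-C8 is further along than N4-C9. As for the place of the saddle point along the path, the transition state is central.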